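Let us draw both molecules on the board and look at what sits around the reacting atoms. Propene, `C=[CH:8]C`, has C8 as its middle carbon: doubly bonded to the methylene end, bearing the methyl group, and carrying the one hydrogen that matters to us, H8. The other reactant, `O=[C:1](O)[N:5](O)O`, has C1 as a carboxyl carbon, with its carbonyl oxygen and its hydroxyl group, bonded directly to N5, and N5 bears two hydroxyl groups of its own.

Both channels share two events. C8-H8 breaks and N5-C1 breaks, and in each transition state the four reacting atoms C8, H8, N5 and C1 make a ring of four. The fork lies in who pairs with whom. In channel 2, written `C=[CH:8]C.O=[C:1](O)[N:5](O)O>>C=[C:8](C)[C:1](=O)O.O[NH:5]O`, C8-C1 forms and H8-N5 forms, giving `C=C(C)C(=O)O` and `ONO`. In channel 1, written `C=[CH:8]C.O=[C:1](O)[N:5](O)O>>C=[C:8](C)[N:5](O)O.O=[CH:1]O`, H8-C1 forms and C8-N5 forms, giving `C=C(C)N(O)O` and `O=CO`.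

What would one say from the drawings alone? The forecaster judged the hydrogen shift to be the decisive part. The forecaster reasoned that a nitrogen with a lone pair should accept the hydrogen readily, and that its two hydroxyl groups should add to its pull. A transfer onto the carboxyl carbon was expected to be hydride-like and electronically poor, since that carbon would have to give up its nitrogen and rehybridise in the same event. The forecaster argued that the vinylic carbon should add naturally to an electrophilic carbonyl carbon, whereas bonding to a departing nitrogen should be awkward. The forecaster thought that the conjugated acid side would be the more stable product pair, and that part of this would be felt at the saddle point. The forecaster expected that channel 2 would have the lower barrier, with a definite gap.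

Before we write any energy on the board, the convention: barriers are counted from the separate reactants, each as the data set optimised it on its own; unless something else is named they are given in electronic energy, in the gas phase, at B3LYP-D3/TZVP. The energies are the RGD1 data set's own, at B3LYP-D3/TZVP; the set assigned each saddle point to its reaction with a trained classifier and reports no path followed from any of them at a DFT level; bond orders and charges are ours, at B3LYP-D3(BJ)/def2-SVP on the data set's geometries. On which barrier comes out where: the blind forecast that channel 2 would have the lower barrier holds: the barrier in electronic energy at B3LYP-D3/TZVP in the gas phase (above the separate reactants, each as the data set optimised it on its own) on channel 2, 70.4 kcal/mol, is lower than that on channel 1, 76.7 kcal/mol. As for the size of the separation, the blind forecast of 10.0 kcal/mol for the gap by which channel 2 would lie below the other, both barriers taken in electronic energy at B3LYP-D3/TZVP in the gas phase (above the separate reactants, each as the data set optimised it on its own), came out 3.7 kcal/mol too large.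

Now we look at each saddle point in turn. For channel 2 the optimised structure has C8-C1 at 1.94 Å and H8-N5 at 1.32 Å and C8-H8 at 1.35 Å and N5-C1 at 1.84 Å at the transition state of channel 2. For channel 1 we find H8-C1 at 1.34 Å and C8-N5 at 1.97 Å and C8-H8 at 1.42 Å and N5-C1 at 1.63 Å at the transition state of channel 1.

To say how far the bonds have come we need a yardstick: the bond orders are of Wiberg's kind, in the IAO basis, at B3LYP-D3(BJ)/def2-SVP on the data set's geometries. In channel 2, on average the four forming and breaking bonds stand at 50% of their change in bond order at the transition state of channel 2, and at the transition state of channel 2, C8-C1, H8-N5 and N5-C1 are about equally far along. In channel 1, on average the four forming and breaking bonds stand at 44% of their change in bond order at the transition state of channel 1, and at the transition state of channel 1, C8-N5 is less advanced than C8-H8. Set side by side, the synchronicity at the transition state of channel 1, 0.85, is smaller than that at the transition state of channel 2, 0.95. On the position of the two saddle points, the transition state is central in both channels.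

The product sides deserve a line as well: the reaction energy in electronic energy at B3LYP-D3/TZVP in the gas phase (between the molecules of the two sides, each as the data set optimised it on its own) on channel 2, -5.3 kcal/mol, is lower than that on channel 1, 5.5 kcal/mol.

Then the verdict between the two: channel 2 has the lower barrier of the two channels told here, and the barrier in electronic energy at B3LYP-D3/TZVP in the gas phase (above the separate reactants, each as the data set optimised it on its own) of channel 2 lies 6.3 kcal/mol below that of channel 1.

The two bonds that break in both channels can be compared directly. For the bond to hydrogen, C8-H8 at the transition state of channel 2, 1.35 Å, is shorter than that bond at the transition state of channel 1, 1.42 Å. For the bond between nitrogen and the carboxyl carbon, N5-C1 at the transition state of channel 2, 1.84 Å, is longer than that bond at the transition state of channel 1, 1.63 Å. Does the N5-C1 distance at the transition state go along with the barrier in this pair?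

In this pair the lower barrier in electronic energy at B3LYP-D3/TZVP in the gas phase goes with the longer N5-C1 distance at the transition state.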